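`Br[c:9]1[cH:7][cH:1]o[cH:2]1.C[C:3](C=O)=[CH2:8]>>C[C@:3]1(C=O)[C@H:1]2O[C@H:2]([C:9](Br)=[CH:7]2)[CH2:8]1`

`Br[c:9]1[cH:7][cH:1]o[cH:2]1.C[C:3]([N+](=O)[O-])=[CH2:8]>>C[C@@:3]1([N+](=O)[O-])[C@@H:1]2O[C@@H:2]([C:9](Br)=[CH:7]2)[CH2:8]1`

Read from left to right, both reactions drawn here are of one class: each is a Diels-Alder reaction.

The single change between the two structures is the group on C3: a formyl group in the formyl member, a nitro group in the nitro member. One reactant, the same in both members, is a furan ring with its oxygen bonded to C1 and C2; C1 is bonded to C7, C2 to C9, and C9, which is also bonded to C7, bears the bromine. The other reactant is an alkene in which C3 is doubly bonded to the methylene carbon C8, and C3 also carries a methyl group. In both members two bonds form, C1-C3 and C2-C8, and the drawn reaction marks none as breaking. In the same step C3-C8 drops to a single bond, as do C1-C7 and C9-C2, while C7-C9 rises to a double bond. The varied group stands directly on C3, an atom that gains a bond. Each product is a six-membered carbon ring, C1, C3, C8, C2, C9 and C7, with the oxygen bridging C1 and C2.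

The zero of both barriers is the separated molecules; each structure is the one optimised in the gas phase, with the solvent model added by a single-point calculation; all barriers here are electronic energies from one level, B3LYP-D3(BJ)/def2-SVP; no lower barrier is named where the two lie within 1.0 kcal/mol.

In the gas phase the calculation gives 14.8 kcal/mol for the formyl member and 12.8 kcal/mol for the nitro member; the gap is 2.0 kcal/mol, and the lower barrier is the nitro member's.

In a conductor-like polarizable continuum model of toluene one finds a barrier of 14.1 kcal/mol for the formyl member and of 11.8 kcal/mol for the nitro member; the gap is 2.3 kcal/mol, and the lower barrier is the nitro member's.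

With the change of medium the formyl member's barrier moves by -0.7 kcal/mol and the nitro member's by -1.0 kcal/mol; with its sign, as the nitro member's barrier less the formyl member's, the gap reads -2.0 kcal/mol and then -2.3 kcal/mol: a move of 0.3 kcal/mol.

Across 3,493 counted pairs of 3,736 reactions in this class, 0.4 kcal/mol is the median size of a barrier's move and 0.2 kcal/mol that of a gap's; eight of ten gaps move by 0.5 kcal/mol or less; among the 2,041 pairs with a called gap in the gas phase the order is the same in the conductor-like model of toluene for 1,891, the other way round for none and too close to call for 150; the count takes in this pair too.

Turning to a further pair of the class, the estimate of the gap in the conductor-like model of toluene is the gap in the gas phase, to within 0.5 kcal/mol in eight cases of ten; a barrier by itself moves by 0.4 kcal/mol in the median, at least twice as far as a gap (0.2 kcal/mol); these numbers leave aside how near the continuum model comes to the truth.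

With 0.3 kcal/mol, the move of this pair's gap lies within the allowance of 0.5 kcal/mol; the nitro member has the lower barrier in the gas phase and in the conductor-like model of toluene alike: the order holds.

How often such an estimate holds was counted on some computed cases of the class; for further cases it may hold less often.

Each member's transition state is the exo one; the endo paths are not compared here.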